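Start with the groups on the reacting atoms, as you read them off the drawing: `C[C:3]1=[C:2](C(F)(F)F)[C:9](=[O:8])[C:4](=[O:5])[N:1]1C>>C/[C:3]([C:2](C(F)(F)F)=[C:9]=[O:8])=[N:1]\C.[C-:4]#[O+:5]`. As drawn, from left to right, this step is a loss of carbon monoxide from a pyrrole-2,3-dione to an imidoylketene.

What does the reactant carry? You have a five-membered ring of N1, C3, C2, C9 and C4. N1 bears a methyl group and is bonded to both C3 and C4. C3 bears a further methyl group, and C2 bears the trifluoromethyl group; these two carbons share the double bond of the ring, C2-C3. Beside C2 stands C9, a carbonyl carbon with O8, and beside C9 stands C4, a carbonyl carbon with O5. So the two carbonyl groups are neighbours, joined by C4-C9, and C4 also holds N1.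

Which bonds have to break? Read both sides of the arrow and you find two: N1-C4 breaks, and C4-C9 breaks. With both gone, C4 and O5 stand apart as carbon monoxide, `[C-:4]#[O+:5]`. C4-O5 rises to a triple bond.

And what becomes of the other atoms? The ring is open, and N1, C3, C2, C9 and O8 form a chain. N1-C3 rises to a double bond, and N1 still bears its methyl group. C2-C3 drops to a single bond. C9-C2 rises to a double bond. C3 keeps its methyl group, C2 keeps the trifluoromethyl group, and C9 has just two neighbours, C2 and O8. That open chain is your second product, `C/N=C(\C)C(=C=O)C(F)(F)F`.

Both barriers count from the reactant at its lowest located minimum, at B3LYP-D3(BJ)/def2-SVP in the gas phase, with geometries and harmonic frequencies of that level; in this class one molecule passes through the saddle point. Zero-point energy is what a molecule's vibrations keep at absolute zero; a barrier takes in its change from starting point to saddle point. A correction of -3.5 kcal/mol leads from 48.4 kcal/mol in electronic energy to 44.9 kcal/mol with zero-point energy. Four in five of 176 counted reactions of the class show a correction from -3.7 kcal/mol to -3.2 kcal/mol, median -3.5 kcal/mol. A margin of 0.3 kcal/mol around the electronic barrier less 3.5 kcal/mol took in at least four in five of these reactions: keep it for a further reaction. For this reaction the median correction gives 44.9 kcal/mol, the computed barrier 44.9 kcal/mol: a gap of 0.0 kcal/mol, inside the margin.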